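The bonds to be made and broken can be read off `C[CH:2](C)[C:3](=O)[C:4](N)=[CH2:1]>>C[CH:2](C)[C:4]1(N)[C:3](=O)[CH2:1]1`. C2-C4 forms, C3-C1 forms and C2-C3 breaks. Its class: steps of two public data sets, computed anew, in which bonds between the same elements form, break and change their order in the same pattern.

What is the reactant? It is an open-chain ketone and a neutral molecule, with its one carbonyl group at C3. Beside its oxygen, C3 has two carbon neighbours, C2 and C4, each joined to it by a single bond.

What sits at the other reacting atoms? C2 is the central carbon of an isopropyl group: it bears two methyl groups and one hydrogen. C4 is an alkene carbon that bears an amino group and is joined by a double bond to C1. C1 is the methylene end of the alkene and bears two hydrogens.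

Which group changes its place? The isopropyl group does. As drawn, it stands on C3 in the reactant and on C4 in the product, and it is attached through C2 on both sides. The amino group stays on C4, the oxygen stays on C3, and no hydrogen changes its carbon.

What becomes of the alkene? C4-C1 drops to a single bond. The methylene end C1 takes C3 as a new neighbour.

What is new in the product? It is a cyclopropanone, a three-membered ring of C1, C3 and C4 in which C3 is the carbonyl carbon. C4 now bears both the amino group and the isopropyl group.

What shape do the reacting atoms take on the way? At the saddle point they form a ring of four atoms.

Geometries from B3LYP-D3(BJ)/def2-SVP; on them electronic energies in the gas phase, barriers from the minimum at the reactant end of the path. Between B3LYP/def2-SVP and B3LYP-D3(BJ)/def2-SVP this step's barrier moves by -0.1 kcal/mol: from 77.2 kcal/mol to 77.1 kcal/mol. Eight of ten of the 256 steps of its class computed alike show a move between -1.8 kcal/mol and +0.2 kcal/mol, with a median of -0.5 kcal/mol: this step lies inside that span. A small median move, -0.5 kcal/mol: what counts on a next step of this class computed alike is the allowance, 1.3 kcal/mol around the barrier at B3LYP/def2-SVP with the median added: it held in eight of ten or more of these steps. For this step too the sum came within the allowance: 76.7 kcal/mol, 0.4 kcal/mol from its barrier at B3LYP-D3(BJ)/def2-SVP; taken as it is, the barrier at B3LYP/def2-SVP misses that at B3LYP-D3(BJ)/def2-SVP by 0.1 kcal/mol; this step is one of the 256 steps counted.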